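`c1cc([C:3]2([C:2](=[O:5])[N-:4][Cl:7])CC2)co1`

The reactant is an anion that holds a three-membered carbon ring and a furan ring. C3 is a ring carbon of the carbocycle, and it bears the furan ring and the carbonyl carbon C2. C2 carries O5 and N4. N4 bears the negative formal charge and the chlorine atom Cl7. The step is drawn as `c1cc([C:3]2([C:2](=[O:5])[N-:4][Cl:7])CC2)co1>>c1cc([C:3]2([N:4]=[C:2]=[O:5])CC2)co1.[Cl-:7]`. The step drawn here, read from left to right, is a Hofmann rearrangement of an N-haloamide anion to an isocyanate and a halide ion.

Read from left to right, C3-N4 forms, C3-C2 breaks and N4-Cl7 breaks. C2-N4 rises to a double bond, and Cl7 leaves as a chloride ion. On the right, C3 keeps the furan ring and the carbocycle, and C2 stands between N4 and O5. How high is the saddle point that connects these two ends? How far does the quoted height depend on the kind of energy, and on the point from which it is counted? And where does the step lead?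

For what comes next, energies are given in electronic energy at ωB97M-V/def2-TZVP//B3LYP-D3(BJ)/ma-def2-SVP (with p functions on hydrogen) in a conductor-like polarizable continuum model of water and a barrier is counted from the reactant at its lowest located minimum, unless something else is named; the geometries were optimised in that medium too. The calculation finds a barrier of 20.8 kcal/mol at ωB97M-V/def2-TZVP//B3LYP-D3(BJ)/ma-def2-SVP (with p functions on hydrogen) in a conductor-like polarizable continuum model of water, in electronic energy, above the reactant at its lowest located minimum. Zero-point vibration is the next term to enter, and the step then has a barrier of 19.1 kcal/mol at ωB97M-V/def2-TZVP//B3LYP-D3(BJ)/ma-def2-SVP (with p functions on hydrogen) in a conductor-like polarizable continuum model of water, in electronic energy with zero-point energy, above the reactant at its lowest located minimum. The thermal terms of the next kind of energy bring a barrier of 19.4 kcal/mol at ωB97M-V/def2-TZVP//B3LYP-D3(BJ)/ma-def2-SVP (with p functions on hydrogen) in a conductor-like polarizable continuum model of water, in enthalpy, above the reactant at its lowest located minimum. Passing on to free energy, the step shows a barrier of 18.7 kcal/mol at ωB97M-V/def2-TZVP//B3LYP-D3(BJ)/ma-def2-SVP (with p functions on hydrogen) in a conductor-like polarizable continuum model of water, in free energy (harmonic, 1 atm), above the reactant at its lowest located minimum. A separate treatment of the low modes leads to a barrier of 18.7 kcal/mol at ωB97M-V/def2-TZVP//B3LYP-D3(BJ)/ma-def2-SVP (with p functions on hydrogen) in a conductor-like polarizable continuum model of water, in free energy (low modes after Grimme, 1 atm), above the reactant at its lowest located minimum.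

The standard state of a free energy for a dissolved species is the reference concentration or pressure at which that species is taken to be present. On the molar reference, the harmonic treatment comes to a barrier of 18.7 kcal/mol at ωB97M-V/def2-TZVP//B3LYP-D3(BJ)/ma-def2-SVP (with p functions on hydrogen) in a conductor-like polarizable continuum model of water, in free energy (harmonic, 1 M), above the reactant at its lowest located minimum. The same reference with the low modes treated separately comes to a barrier of 18.7 kcal/mol at ωB97M-V/def2-TZVP//B3LYP-D3(BJ)/ma-def2-SVP (with p functions on hydrogen) in a conductor-like polarizable continuum model of water, in free energy (low modes after Grimme, 1 M), above the reactant at its lowest located minimum.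

The starting point of the count is a further matter. The path of this step begins at a minimum of its own. The step has a barrier of 20.8 kcal/mol at ωB97M-V/def2-TZVP//B3LYP-D3(BJ)/ma-def2-SVP (with p functions on hydrogen) in a conductor-like polarizable continuum model of water, in electronic energy, above the minimum at the reactant end of the path.

What remains is the far end of the path, with the isocyanate and the chloride ion. The step shows a -37.8 kcal/mol reaction energy at ωB97M-V/def2-TZVP//B3LYP-D3(BJ)/ma-def2-SVP (with p functions on hydrogen) in a conductor-like polarizable continuum model of water, in electronic energy, between the minima at the two ends of the path. The path has a -45.3 kcal/mol reaction energy at B3LYP-D3(BJ)/ma-def2-SVP (with p functions on hydrogen) in a conductor-like polarizable continuum model of water, in electronic energy, between the minima at the two ends of the path.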